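`COC(=O)[c:8]1[cH:6][cH:9]oc(=O)[cH:5]1.CC(=O)[C:3]#[CH:2]`

Two bonds have to be made: C5-C2 and C9-C3. No bond is drawn as breaking outright. I write the step down as drawn: `COC(=O)[c:8]1[cH:6][cH:9]oc(=O)[cH:5]1.CC(=O)[C:3]#[CH:2]>>COC(=O)[C:8]1=[CH:6][C@@H:9]2OC(=O)[C@H:5]1[CH:2]=[C:3]2C(C)=O`

The step drawn here, read from left to right, is a Diels-Alder reaction of a 2-pyrone with an alkyne.

I read the left side atom by atom. The pyrone ring has six atoms: C5, C8, C6, C9, the ring oxygen and the lactone carbonyl carbon. C8 carries the methyl ester group. C9 is bonded to the ring oxygen. C5 is bonded to the lactone carbonyl carbon. Two routes run round the ring from C5 to C9: one through C8 and C6, the other through the carbonyl carbon and the ring oxygen. Now the alkyne. C3 carries the acetyl group. C2 carries a hydrogen.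

Then the right side. C2 is joined to C5, and C3 is joined to C9. So C5 and C9 become bridgeheads, linked by three bridges of two atoms each. The lactone bridge stays whole in the drawing. C2-C3 is drawn triple on the left and double on the right. C8-C6 is drawn double on the right. C5-C8 and C6-C9 are drawn single there. I commit to that map of the bonds.

Now I run the path. My terms come next, and I keep to them from here on. Unless something else is named, an energy here is an electronic energy at B3LYP-D3(BJ)/def2-SVP in the gas phase, and a barrier is counted from the complex of the two partners. The bond orders are of Wiberg's kind, in the IAO basis and the charges are IAO charges.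

I watch two pairs of atoms, C5 with C2 and C9 with C3. At 26% of the stretch of the path in which the bonds change the electronic energy at B3LYP-D3(BJ)/def2-SVP in the gas phase is 19.1 kcal/mol above the complex of the two partners, with C5-C2 at 2.24 Å (bond order 0.23), C9-C3 at 2.53 Å (0.13).

Where does the transition state lie? The transition state lies at 39% of the stretch of the path in which the bonds change.

How far have the bond changes come at that point? Judged by how far the bond changes have come at the transition state, 34% on average (under 40% early, over 60% late), the transition state is early; the per cent of the stretch says where it lies on the way, which is another measure.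

How high is the saddle point? The calculation gives a barrier of 21.4 kcal/mol in electronic energy above the complex of the two partners at B3LYP-D3(BJ)/def2-SVP in the gas phase. Beside it stands a barrier of 24.1 kcal/mol in electronic energy above the complex of the two partners at ωB97M-V/def2-TZVP//B3LYP-D3(BJ)/def2-SVP in the gas phase.

Do C5-C2 and C9-C3 change together or one after the other? Along the path C9-C3 lags behind C5-C2.

Where does each of them pass its midpoint? C5-C2 is half changed at 44% of the stretch of the path in which the bonds change, and C9-C3 is half changed at 59% of that stretch.

I note the shape of the whole profile. The path runs in one stage.

Then I return to C5 with C2 and to C9 with C3. At 98% of the stretch of the path in which the bonds change the electronic energy at B3LYP-D3(BJ)/def2-SVP in the gas phase is 19.4 kcal/mol below the complex of the two partners, with C5-C2 at 1.56 Å (bond order 0.95), C9-C3 at 1.62 Å (0.91). At 98% of that stretch the path is not yet at its end: the energy there lies 17.3 kcal/mol above the minimum at the product end of the path. The calculation gives a -36.7 kcal/mol reaction energy in electronic energy between the minima at the two ends of the path at B3LYP-D3(BJ)/def2-SVP in the gas phase.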